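Which bonds have to be made and broken when these two molecules react: `[CH3:7][OH:3].C[C:8](C)=[N:6]c1cccnc1>>[CH2:7]=[O:3].C[CH:8](C)[NH:6]c1cccnc1`?

As drawn, from left to right, this step is an uncatalysed transfer of two hydrogens from an alcohol to an imine.

Start with the bonds, read off the labels. H7-C8 and H3-N6 form; H7-C7 and O3-H3 break. Each of the two hydrogens changes partner: H7 passes from carbon C7 to carbon C8, and H3 passes from oxygen O3 to nitrogen N6.

Now look at where those atoms sit. The alcohol, `[CH3:7][OH:3]`, is methanol. Its one carbon, C7, bears three hydrogens, of which H7 is one, and its oxygen, O3, bears H3. The imine, `C[C:8](C)=[N:6]c1cccnc1`, has a double bond between C8 and N6. C8 bears two methyl groups and no hydrogen. N6 also bears no hydrogen; its remaining bond runs to a six-membered pyridine ring, at a ring carbon with one carbon between it and the ring nitrogen. Neither molecule carries a formal charge. The ring and the two methyl groups are drawn alike on both sides of the arrow.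

The two atoms that give up a hydrogen, C7 and O3, are bonded to each other, and the two atoms that take one up, C8 and N6, are bonded to each other as well. C7-O3 rises to a double bond, and C8-N6 drops to a single bond. On the right of the arrow stand formaldehyde, `[CH2:7]=[O:3]`, whose C7 keeps two hydrogens, and the secondary amine `C[CH:8](C)[NH:6]c1cccnc1`, in which C8 now bears the former H7 and N6 now bears the former H3.

Both barriers count from the separated molecules, at B3LYP-D3(BJ)/def2-SVP in the gas phase, with geometries and harmonic frequencies of that level; in this class two molecules meet at the saddle point. Added here is the change in zero-point energy, the energy that a molecule's vibrations keep even at absolute zero. 19.2 kcal/mol in electronic energy, 18.5 kcal/mol with zero-point energy: a correction of -0.7 kcal/mol. Four in five of 76 counted reactions of the class show a correction from -2.0 kcal/mol to -0.7 kcal/mol, median -1.3 kcal/mol. Taking 1.3 kcal/mol off the electronic barrier of each of these reactions gave the one with zero-point energy to within 0.7 kcal/mol in at least four cases in five: the margin to keep. 19.2 kcal/mol less 1.3 kcal/mol leaves 17.9 kcal/mol; computed: 18.5 kcal/mol; the gap, 0.6 kcal/mol, lies inside the margin. With the geometries unchanged, a better level, ωB97M-V/def2-TZVP, gives this step an electronic barrier of 30.6 kcal/mol.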